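Bonds to make and break, by atom label, read straight off the drawing: `N#C[C:8]1=[CH:1]C[CH:9]=[CH:5]1.N#C[C:3]#[CH:2]>>N#C[C:8]1=[CH:5][C@@H:9]2C[C@H:1]1[CH:2]=[C:3]2C#N`. The step drawn here, read from left to right, is a Diels-Alder reaction with an alkyne as the dienophile.

Left side, the diene: `N#C[C:8]1=[CH:1]C[CH:9]=[CH:5]1`, a cyclopentadiene with a cyano group on C8. Its double bonds are C1-C8 and C5-C9, a single bond joins C8 to C5, and a methylene carbon links C1 to C9. The alkyne partner is `[CH:2]#[C:3]C#N`, cyanoacetylene, with the C2-C3 triple bond, a hydrogen on C2 and a cyano group on C3. Right side: `N#C[C:8]1=[CH:5][C@@H:9]2C[C@H:1]1[CH:2]=[C:3]2C#N`, one bicyclic molecule. New bonds: C1-C2 and C9-C3. No atom pair of the left side comes apart outright. In the old diene, C1-C8 drops to a single bond, C5-C9 drops to a single bond, and C8-C5 rises to a double bond. C2-C3 drops to a double bond. The product has a six-membered ring of C1, C2, C3, C9, C5 and C8, with the methylene carbon bridging C1 and C9. C1 and C9 each carry one hydrogen and are drawn as stereocentres. The cyano-bearing alkyne carbon C3 sits on C9, the diene end two bonds from C8; the hydrogen-bearing C2 sits on C1, the diene end bonded directly to C8.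

Both levels are run on one set of geometries, from B3LYP-D3(BJ)/def2-SVP; the comparison is of electronic energies in the gas phase; a reaction energy is the difference between the separate, relaxed molecules of the two sides. The reaction energy of this step is -38.5 kcal/mol at B3LYP-D3(BJ)/def2-SVP, -32.5 kcal/mol at B3LYP-D3(BJ)/def2-TZVP; that is a shift of +6.0 kcal/mol. Over 121 counted steps of this class, the median shift is +5.7 kcal/mol and eight of ten fall between +4.9 kcal/mol and +8.3 kcal/mol; this step is among those counted and lies inside that span. For a further step in this class, the class's rule gives that step's reaction energy at B3LYP-D3(BJ)/def2-TZVP as the one at B3LYP-D3(BJ)/def2-SVP plus 5.7 kcal/mol, usually to within 2.6 kcal/mol, that span's farthest reach from its median; the margin is on the shift between the two levels alone, not on how accurate either level is. Worked on this step, -38.5 kcal/mol plus 5.7 kcal/mol makes -32.8 kcal/mol; at B3LYP-D3(BJ)/def2-TZVP the calculation gives -32.5 kcal/mol, a gap of 0.3 kcal/mol, inside the margin.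

How often such an estimate holds was counted on some computed cases of the class; for further cases it may hold less often.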